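Look at what sits around the reacting atoms in the step `C/[N:4]=[C:7](C)/[CH:6]=[C:2](/c1ccc(Cl)cc1)[CH3:8]>>C[NH:4]/[C:7](C)=[CH:6]\[C:2](c1ccc(Cl)cc1)=[CH2:8]`. Start at the left-hand structure. N4 carries a methyl group and is double-bonded to C7, and C7 carries a methyl group of its own. C7 is joined to C6, which bears one hydrogen and is double-bonded to C2. And C2? It carries a chlorophenyl ring and the methyl carbon C8, and one of the hydrogens on C8 is H8.

Now compare the right-hand structure. The H8-C8 bond breaks and the H8-N4 bond forms. As drawn, C8-C2 rises to a double bond and C6-C7 rises to a double bond, while C2-C6 drops to a single bond and C7-N4 drops to a single bond.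

The step drawn here, read from left to right, is a [1,5] sigmatropic shift of hydrogen from a methyl group, cis to the imine carbon and facing the lone pair of nitrogen, to the nitrogen of a 1-azadiene, giving a dienamine.

You have two open questions. How high is the barrier for H8 on its way from C8 to N4, and how far does that number differ from level to level? The saddle point and the minima on both sides were optimised at B3LYP-D3(BJ)/def2-SVP, and every other level is a single point on those structures. For the numbers ahead, the level is B3LYP-D3(BJ)/def2-SVP in the gas phase, the energies are given in electronic energy and a barrier is counted from the reactant at its lowest located minimum, unless something else is named. The geometry's own level gives a barrier of 21.4 kcal/mol at B3LYP-D3(BJ)/def2-SVP in the gas phase, in electronic energy, above the reactant at its lowest located minimum. Change only the basis set, and you have a barrier of 25.0 kcal/mol at B3LYP-D3(BJ)/6-31G(d)//B3LYP-D3(BJ)/def2-SVP in the gas phase, in electronic energy, above the reactant at its lowest located minimum. Change functional and basis set, and you have a barrier of 25.7 kcal/mol at ωB97M-V/def2-TZVP//B3LYP-D3(BJ)/def2-SVP in the gas phase, in electronic energy, above the reactant at its lowest located minimum.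

Now for the two ends of the path. The geometry's own level gives a reaction energy of 0.4 kcal/mol at B3LYP-D3(BJ)/def2-SVP in the gas phase, in electronic energy, between the reactant and the product, each at its lowest located minimum. The change of basis set brings a reaction energy of 4.0 kcal/mol at B3LYP-D3(BJ)/6-31G(d)//B3LYP-D3(BJ)/def2-SVP in the gas phase, in electronic energy, between the reactant and the product, each at its lowest located minimum. The change of both brings a reaction energy of 0.9 kcal/mol at ωB97M-V/def2-TZVP//B3LYP-D3(BJ)/def2-SVP in the gas phase, in electronic energy, between the reactant and the product, each at its lowest located minimum.

What separates each barrier from the one at the geometry's own level? Take the basis set again: in electronic energy in the gas phase, the change from B3LYP-D3(BJ)/def2-SVP to B3LYP-D3(BJ)/6-31G(d)//B3LYP-D3(BJ)/def2-SVP raises the barrier, counted from the reactant at its lowest located minimum, by 3.6 kcal/mol. With functional and basis set both changed, in electronic energy in the gas phase, the change from B3LYP-D3(BJ)/def2-SVP to ωB97M-V/def2-TZVP//B3LYP-D3(BJ)/def2-SVP raises the barrier, counted from the reactant at its lowest located minimum, by 4.3 kcal/mol.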